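How high is the barrier of this step, and how far apart stand the two reacting carbons at the transition state? I write the step down before anything else: `o1c(C)c(nc1-c1ccc(C)cc1)CCOc1ccc2c(c1)CC[C@H]2[CH:5]CC.[CH:8](=[CH2:3])C#N>>c1c(-c2oc(c(CCOc3ccc4c(CC[C@H]4[C@H:5]([CH2:3][CH:8]C#N)CC)c3)n2)C)ccc(c1)C`.

As drawn, the step is an addition of a carbon radical to an alkene that carries an acceptor group.

I take the substrate. C5 is the radical carbon. It carries an ethyl group and one hydrogen, and it is joined to a ring carbon. That ring has five members and is fused to a benzene ring. Now the acrylonitrile. C3 is its methylene end. C8 bears the cyano group.

Which alkene carbon takes the new bond? The drawn product says C3. So one bond forms, C5-C3. C3-C8 becomes single. In the product, C8 carries the radical, right beside the cyano group.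

I settle the geometry next. What do the two bonds look like at the transition state? The computed structure shows C5-C3 measuring 2.33 Å in the transition state and C3-C8 measuring 1.36 Å at the saddle. I set the other two pictures beside it. The reactant side has C3-C8 of length 1.33 Å at the path's start. The product side has C3-C8 measuring 1.49 Å in the path's last minimum and C5-C3 measuring 1.55 Å at the product end.

Now I turn to energy. For what comes next, the measure is gas-phase electronic energy, from the complex of both partners. Both energies and geometries stem from OrbMol v2, a neural network potential.

How high does the barrier lie, then? The computation shows a 2.0 kcal/mol barrier. One question is left: where does the step finish? I write down a reaction energy of -28.7 kcal/mol, between the path's two minima. Just one starting arrangement and conformer of the partners was followed. The potential was built to copy ωB97M-V in def2-TZVPD.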